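How high is the barrier when bromoketene meets dimethoxyacetaldehyde, and how much does that figure depend on what surrounds the molecules?

Good question, and the drawing comes first. Take the reaction, `O=[C:8]=[CH:2]Br.COC(OC)[CH:5]=[O:3]>>COC(OC)[C@H:5]1[C@H:2](Br)[C:8](=O)[O:3]1`, and read which groups sit on the labelled atoms. C2 carries a bromine and one hydrogen and is double-bonded to C8. C8 carries no hydrogen: its two neighbours are C2 and an oxygen outside the labels, each joined by a double bond. That pair of double bonds on one carbon is the ketene unit. In the other molecule, C5 is the aldehyde carbon: it bears one hydrogen, a double bond to O3, and a neighbouring carbon that carries two methoxy groups. O3 has no other neighbour. The two methoxy groups stand one atom away from C5, and the drawn product still has them, as it still has the bromine on C2 and the oxygen on C8.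

Now read across the arrow. Neither reactant has a ring, and the product has one. It holds four atoms, C5, C2, C8 and O3, with O3 joined back to C5. Two bonds form to build it. C2-C5 forms between the bromine-bearing carbon and the aldehyde carbon. C8-O3 forms between the central ketene carbon and the aldehyde oxygen. In the same step C2-C8 drops to a single bond and C5-O3 drops to a single bond. The oxygen on C8 keeps its double bond, so C8 becomes the carbonyl carbon of a four-membered lactone. C2 ends up with bromine, hydrogen, C5 and C8 around it; C5 ends up with hydrogen, O3, C2 and the carbon bearing the methoxy groups. Each has four different neighbours, so the product has two stereocentres, next to each other in the ring, and it is drawn with one configuration at each.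

All of this belongs to one step, and one saddle point lies on the way from the two reactants to that ring. Energies are electronic, at B3LYP-D3(BJ)/def2-SVP; the barrier is counted from the complex of the two partners; each number in a solvent rests on single points at the gas-phase geometries and is set against the gas phase; 0.5 kcal/mol or less counts as about the same. The calculation finds a barrier of 20.3 kcal/mol in the gas phase. The conductor-like model lowers the barrier by 0.3 kcal/mol in acetonitrile and lowers it by 0.2 kcal/mol in toluene: both count as about the same as in the gas phase. SMD lowers the barrier by 1.3 kcal/mol in acetonitrile and lowers it by 1.0 kcal/mol in toluene. The two continuum models part most for acetonitrile: SMD gives a barrier 1.0 kcal/mol lower than the conductor-like model. By charge is meant the IAO charge. The labelled atoms are C2 and C8 of the ketene unit and C5 and O3 of the aldehyde group, and at them C2-C5 and C8-O3 form and C2-C8 and C5-O3 each drop to a single bond. The labelled atoms bear about as much charge, whatever its sign, at the transition state as at the reactant end of the path. Of every 100 steps computed alike whose labelled atoms bear about as much charge, signs aside, at the transition state, acetonitrile in the conductor-like model lowers the barrier in 54, leaves it about the same in 33 and raises it in 13: this step is one of the 33 with about the same barrier; in SMD acetonitrile lowers this step's barrier.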